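Notes to self on one swap. The alkene partner `C/[CH:1]=[CH:3]/C` becomes `C/[CH:1]=[CH:3]/[N+](=O)[O-]`: the methyl group on C3 is replaced by a nitro group, and everything else stays as drawn. The other partner is the silyl azide `C[Si](C)(C)[N:9]=[N+:2]=[N-:6]` in both cases. C3 is itself a reacting atom, the carbon that takes up the terminal nitrogen N6. The methyl group on C1 is untouched, and C1 is the carbon that bonds to N9, the nitrogen carrying the silyl group.

The labelled reaction for the methyl member is `C[Si](C)(C)[N:9]=[N+:2]=[N-:6].C/[CH:1]=[CH:3]/C>>C[Si](C)(C)[N:9]1[N:2]=[N:6][C@H:3](C)[C@H:1]1C`, and for the nitro member `C[Si](C)(C)[N:9]=[N+:2]=[N-:6].C/[CH:1]=[CH:3]/[N+](=O)[O-]>>C[Si](C)(C)[N:9]1[N:2]=[N:6][C@@H:3]([N+](=O)[O-])[C@@H:1]1C`. Reading the drawings: N9-C1 forms, N6-C3 forms, and C1-C3 and N9-N2 each drop to a single bond. The product is a ring of five atoms, three nitrogens and two carbons.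

Questions to keep open while going through this. What does the swap do to the barrier? How far has each new bond come at the transition state in each member? Where does the charge sit on the azide nitrogens and on the carbons? Where does each step end in energy?

Convention for the energies: barriers are counted from the separated molecules; unless something else is named they are given in electronic energy, in the gas phase, at ωB97M-V/def2-TZVP//B3LYP-D3(BJ)/def2-SVP. As for the barrier, from the methyl member to the nitro member the barrier in electronic energy above the separated molecules at ωB97M-V/def2-TZVP//B3LYP-D3(BJ)/def2-SVP in the gas phase goes down by 5.8 kcal/mol, from 23.7 kcal/mol to 17.9 kcal/mol.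

Now the two transition states; in both, the reacting atoms form a ring of five atoms. Convention for what comes next: the charges are IAO charges and the bond orders are of Wiberg's kind, in the IAO basis, at B3LYP-D3(BJ)/def2-SVP. The swapped group stands on C3. The bond to ask about at that carbon is N6-C3, along with the charge on C3 itself. The calculation finds that the two members are about the same in the share of its change in bond order that N6-C3 has made and the charge on C3, all at the transition state.

Next the bond at the other end, N9-C1, one carbon away from the swap. Here the share of its change in bond order that N9-C1 has made at the transition state of the nitro member, 47%, is larger than that at the transition state of the methyl member, 35%.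

Then the charges on the atoms of that bond. For the silylated nitrogen, the charge on N9 at the transition state of the methyl member, -0.46 e, is more negative than that at the transition state of the nitro member, -0.41 e. Its carbon partner carries -0.08 e on C1 at the transition state of the methyl member and -0.06 e on C1 at the transition state of the nitro member.

Where do the steps end? In the computed energies, the reaction energy in electronic energy between the separate, relaxed molecules of the two sides at ωB97M-V/def2-TZVP//B3LYP-D3(BJ)/def2-SVP in the gas phase for the nitro member, -23.1 kcal/mol, is higher than that for the methyl member, -25.4 kcal/mol.

A check with the energies taken straight from the geometry optimisation: the barrier in electronic energy above the separated molecules at B3LYP-D3(BJ)/def2-SVP in the gas phase for the methyl member, 17.8 kcal/mol, is higher than that for the nitro member, 12.6 kcal/mol.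

Left over is N6, the terminal azide nitrogen that bonds to the swapped carbon. For it, the charge on N6 at the transition state of the nitro member, -0.16 e, is more positive than that at the transition state of the methyl member, -0.20 e.

Does the charge on N6 go along with the barrier in this pair?

In this pair the lower barrier in electronic energy above the separated molecules at ωB97M-V/def2-TZVP//B3LYP-D3(BJ)/def2-SVP in the gas phase goes with the less negative charge on N6 at the transition state.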